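Note to self: read the drawings before any numbers. The cyanomethyl member is `C[C:5](C)([CH2:6]CC#N)[N+:7](C)(C)[O-:1]` and the methoxycarbonyl member is `COC(=O)[CH2:6][C:5](C)(C)[N+:7](C)(C)[O-:1]`. In both, N7 carries two methyl groups and the oxide oxygen O1. N7 sits on C5, which carries two methyl groups of its own. C6 is the neighbour of C5 and holds H6. The step for the cyanomethyl member is drawn as `C[C:5](C)([CH2:6]CC#N)[N+:7](C)(C)[O-:1]>>C[C:5](C)=[CH:6]CC#N.C[N:7](C)[OH:1]`. H6-O1 forms, H6-C6 breaks and C5-N7 breaks, and C6-C5 rises to a double bond.

The one change is the group on C6, an atom that loses a bond to H6. In the cyanomethyl member the cyano group stands one methylene away from C6. In the methoxycarbonyl member the ester carbonyl carbon is bonded directly to C6.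

The forecaster expected the cyano group to work only by an inductive pull through that methylene. The forecaster reasoned that H6 next to the ester carbonyl would be much more willing to leave as a proton. It expected the forming double bond to be conjugated with the ester. The forecaster concluded that the methoxycarbonyl member would have the lower barrier by a moderate amount.

Unless something else is named, an energy here is an electronic energy at ωB97M-V/def2-TZVP on geometries from B3LYP-D3(BJ)/def2-SVP in the gas phase and a barrier is counted from the reactant at its lowest located minimum. On the direction: the blind forecast that the methoxycarbonyl member would have the lower barrier holds: the barrier in electronic energy above the reactant at its lowest located minimum at ωB97M-V/def2-TZVP//B3LYP-D3(BJ)/def2-SVP in the gas phase for the cyanomethyl member, 25.7 kcal/mol, is higher than that for the methoxycarbonyl member, 14.8 kcal/mol. The blind forecast of 3.0 kcal/mol for the gap by which the methoxycarbonyl member would lie below the other, both barriers taken in electronic energy above the reactant at its lowest located minimum at ωB97M-V/def2-TZVP//B3LYP-D3(BJ)/def2-SVP in the gas phase, came out 7.9 kcal/mol too small. Between the two members, the barrier in electronic energy above the reactant at its lowest located minimum at ωB97M-V/def2-TZVP//B3LYP-D3(BJ)/def2-SVP in the gas phase of the methoxycarbonyl member lies 10.9 kcal/mol below that of the cyanomethyl member. For comparison, the barrier in electronic energy above the reactant at its lowest located minimum at B3LYP-D3(BJ)/def2-SVP in the gas phase for the methoxycarbonyl member, 10.1 kcal/mol, is lower than that for the cyanomethyl member, 15.5 kcal/mol.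

Now the transition states. The varied group sits on C6. The bond to look at next is H6-C6. At the saddle points, H6-C6 at the transition state of the cyanomethyl member, 1.30 Å, is shorter than that bond at the transition state of the methoxycarbonyl member, 1.40 Å. On the receiving side, H6-O1 at the transition state of the methoxycarbonyl member, 1.22 Å, is shorter than that bond at the transition state of the cyanomethyl member, 1.30 Å. At the nitrogen end, C5-N7 at the transition state of the methoxycarbonyl member, 1.81 Å, is shorter than that bond at the transition state of the cyanomethyl member, 2.19 Å.

Next, how far each bond has come. Bond orders are Wiberg bond orders in the IAO basis, at B3LYP-D3(BJ)/def2-SVP. The mean share of their change in bond order that the three forming and breaking bonds have made at the transition state of the cyanomethyl member, 48%, is larger than that at the transition state of the methoxycarbonyl member, 42%. At the transition state of the cyanomethyl member, H6-C6 and H6-O1 are about equally far along. H6-C6 and H6-O1 are about equally far along at the transition state of the methoxycarbonyl member. At the transition state of the methoxycarbonyl member, H6-O1 is further along than C5-N7, and at the transition state of the methoxycarbonyl member, H6-C6 is further along than C5-N7. As for evenness, the synchronicity at the transition state of the methoxycarbonyl member, 0.79, is smaller than that at the transition state of the cyanomethyl member, 0.91. The transition state is central in both members.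

At the end of the step, the reaction energy in electronic energy between the separate, relaxed molecules of the two sides at ωB97M-V/def2-TZVP//B3LYP-D3(BJ)/def2-SVP in the gas phase for the methoxycarbonyl member, 2.5 kcal/mol, is lower than that for the cyanomethyl member, 4.6 kcal/mol.

Does the H6-O1 distance at the transition state go along with the barrier in this pair?

In this pair the lower barrier in electronic energy above the reactant at its lowest located minimum at ωB97M-V/def2-TZVP//B3LYP-D3(BJ)/def2-SVP in the gas phase goes with the shorter H6-O1 distance at the transition state.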